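`C[C:3]#[N+:6][CH-:1][C:5](CC#N)=[CH2:7]`

A methyl group sits on C3 and a cyanomethyl group on C5 of the open-chain ylide `C[C:3]#[N+:6][CH-:1][C:5](CC#N)=[CH2:7]`. N6 holds a triple bond to C3 and a single bond to C1, and it carries the formal positive charge. C1 carries one hydrogen and the formal negative charge, and it is joined by a single bond to C5. C5 holds a double bond to C7, the terminal methylene carbon of the chain. The ring closes between the two ends of this chain: C3-C7 forms, joining the methylene carbon to the carbon that bears the methyl group. In the same step C3-N6 drops to a double bond, C5-C7 drops to a single bond and C1-C5 rises to a double bond. The product `C[C:3]1=[N:6][CH:1]=[C:5](CC#N)[CH2:7]1` is a neutral five-membered ring with one nitrogen in it. C7 is now a ring methylene group between C3 and C5, and N6 and C1 now bear no formal charge.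

We have computed 53 reactions of this reaction's class ourselves and counted them into a card (the numbers of one class's reactions, counted together); as drawn, each of them is a 1,5-electrocyclisation of a C-vinyl nitrile ylide; without exception they start from a nitrile ylide with a prop-1-en-2-yl group on the carbanion carbon and a carbon group on the nitrile carbon, a C-vinyl nitrile ylide with methyl on the nitrile carbon and a group on the inner carbon of the vinyl group or a C-vinyl nitrile ylide with a para-substituted phenyl ring on the nitrile carbon. A barrier counts from the minimum at the reactant end of the path; all energies are electronic, at ωB97M-V/def2-TZVP//B3LYP-D3(BJ)/def2-SVP in the gas phase. Eight of ten barriers of the card lie between 9.1 kcal/mol and 10.8 kcal/mol; the median is 9.9 kcal/mol. With each member left out in turn, the median of the others misses its barrier by 0.6 kcal/mol on the mean and comes within two kcal/mol for 100% of them. Estimated from the other members alone, this reaction's barrier is 9.9 kcal/mol. Computed, this reaction's barrier comes to 10.7 kcal/mol. Against the card's middle eight tenths this barrier lies at the span's upper edge, within 0.1 kcal/mol of that end. The estimate missed by 0.8 kcal/mol, too low; that is larger than the card's mean error of 0.6 kcal/mol. At the saddle point, C3-C7: between 2.43 Å and 2.46 Å in eight of ten of the card's reactions, 2.45 Å by the card's estimate, 2.45 Å in the calculation.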